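Let us put `C[C:6]1=[N:9][O:3][CH:2]([CH:1]=O)C1` on the board and read it as drawn. We have a five-membered ring holding a nitrogen and an oxygen side by side. C6 carries a methyl group and is doubly bonded to N9. N9 is bonded to O3, and O3 to C2. C2 carries the aldehyde carbon C1 and one hydrogen, and a methylene group joins C2 back to C6.

Now the product, `C[C@@:6]1([CH:1]=O)C[CH-:2][O+:3]=[N:9]1`. The aldehyde group has left C2 and stands on C6, next to the methyl group. In bonds, C2-C1 breaks and C6-C1 forms, and we write the whole change as `C[C:6]1=[N:9][O:3][CH:2]([CH:1]=O)C1>>C[C@@:6]1([CH:1]=O)C[CH-:2][O+:3]=[N:9]1`. C6 ends as a carbon with four single bonds, and C6-N9 drops to a single bond. As drawn, C2 is left with a negative formal charge and O3 takes a positive one, with a double bond from O3 to N9. The ring keeps its five atoms; only the aldehyde group changes its place across the methylene bridge.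

What do we want to know? How high is the barrier for carrying this group from C2 to C6? How does the number depend on the level we ask? And where does the charge-separated product lie relative to the reactant at each level?

We fix the convention before any energy goes on the board: the level is B3LYP-D3(BJ)/def2-SVP in the gas phase and the energies are given in electronic energy, unless something else is named; a barrier is counted from the minimum at the reactant end of the path.

For the height of the saddle point, level by level, we write that with the saddle point and the minima on both sides kept as optimised at B3LYP-D3(BJ)/def2-SVP, the barrier in electronic energy above the minimum at the reactant end of the path in the gas phase comes to 59.4 kcal/mol at B3LYP-D3(BJ)/def2-SVP, 60.6 kcal/mol at B3LYP/def2-SVP, 63.5 kcal/mol at M06-2X/def2-TZVP and 63.2 kcal/mol at ωB97M-V/def2-TZVP.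

Next we turn to the two ends of the path. With the geometry's own level the product side shows a 44.9 kcal/mol reaction energy in electronic energy between the minima at the two ends of the path at B3LYP-D3(BJ)/def2-SVP in the gas phase. Leaving out the dispersion term, we get a 45.9 kcal/mol reaction energy in electronic energy between the minima at the two ends of the path at B3LYP/def2-SVP//B3LYP-D3(BJ)/def2-SVP in the gas phase. The third level yields a 49.8 kcal/mol reaction energy in electronic energy between the minima at the two ends of the path at M06-2X/def2-TZVP//B3LYP-D3(BJ)/def2-SVP in the gas phase. The fourth returns a 49.8 kcal/mol reaction energy in electronic energy between the minima at the two ends of the path at ωB97M-V/def2-TZVP//B3LYP-D3(BJ)/def2-SVP in the gas phase.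

Now the shifts of the barrier, in the same order of levels. To begin, set against B3LYP-D3(BJ)/def2-SVP, B3LYP/def2-SVP//B3LYP-D3(BJ)/def2-SVP raises the barrier, counted from the minimum at the reactant end of the path, by 1.2 kcal/mol, both in electronic energy in the gas phase. Then, set against B3LYP-D3(BJ)/def2-SVP, M06-2X/def2-TZVP//B3LYP-D3(BJ)/def2-SVP raises the barrier, counted from the minimum at the reactant end of the path, by 4.1 kcal/mol, both in electronic energy in the gas phase. And for the remaining level, set against B3LYP-D3(BJ)/def2-SVP, ωB97M-V/def2-TZVP//B3LYP-D3(BJ)/def2-SVP raises the barrier, counted from the minimum at the reactant end of the path, by 3.8 kcal/mol, both in electronic energy in the gas phase.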